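`COC(=O)[N:8]=[N+:9]=[N-:5].O=C(C(F)(F)F)[CH:7]=[CH2:1]`

The azide carries the ester group on N8, with N9 as its central nitrogen and N5 as its bare terminal nitrogen. The alkene carries the trifluoroacetyl group on C7, and C1 is its unsubstituted methylene end. The reaction as drawn is `COC(=O)[N:8]=[N+:9]=[N-:5].O=C(C(F)(F)F)[CH:7]=[CH2:1]>>COC(=O)[N:8]1[N:9]=[N:5][C@H:7](C(=O)C(F)(F)F)[CH2:1]1`. The step drawn here, read from left to right, is a 1,3-dipolar cycloaddition of an azide to an alkene. In the product, N8-C1 and N5-C7 are new bonds, and they close a five-membered ring of N8, N9, N5, C7 and C1. C1-C7 drops to a single bond, and N8-N9 drops to a single bond.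

From these structures, two pi bonds traded for two sigma bonds should release energy. The forecaster thought that lost conjugation in both partners would temper that gain. The forecaster reasoned that the ester group withdrew electron density from the azide. It reasoned that the trifluoroacetyl group was a very strong acceptor on the alkene. A mismatch between these two electron-poor partners should weigh on the barrier.

What number the barrier receives depends on what is counted. Unless something else is named, barriers are counted from the separated molecules and given in electronic energy, in the gas phase, at ωB97M-V/def2-TZVP//B3LYP-D3(BJ)/def2-SVP. The calculation finds a barrier of 16.3 kcal/mol in electronic energy above the separated molecules at ωB97M-V/def2-TZVP//B3LYP-D3(BJ)/def2-SVP in the gas phase. The blind forecast of 16.5 kcal/mol for the barrier in electronic energy above the separated molecules at ωB97M-V/def2-TZVP//B3LYP-D3(BJ)/def2-SVP in the gas phase proved 0.2 kcal/mol too high, which counts as a hit.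

The kinds of energy can now be taken in turn. Zero-point energy comes first, with a barrier of 17.3 kcal/mol in electronic energy with zero-point energy above the separated molecules at ωB97M-V/def2-TZVP//B3LYP-D3(BJ)/def2-SVP in the gas phase. The enthalpy of activation is the difference in enthalpy between the transition state and the reactants, where enthalpy is electronic energy plus zero-point energy, thermal energy and the pressure-volume term. Enthalpy brings a barrier of 16.9 kcal/mol in enthalpy above the separated molecules at ωB97M-V/def2-TZVP//B3LYP-D3(BJ)/def2-SVP in the gas phase. The barrier, counted from the separated molecules, moves by 0.6 kcal/mol when enthalpy takes the place of electronic energy at B3LYP-D3(BJ)/def2-SVP in the gas phase: the two values count as about the same. Free energy in the harmonic treatment brings a barrier of 29.5 kcal/mol in free energy (harmonic, 1 atm) above the separated molecules at ωB97M-V/def2-TZVP//B3LYP-D3(BJ)/def2-SVP in the gas phase. The treatment of low modes gives a barrier of 30.9 kcal/mol in free energy (low modes after Grimme, 1 atm) above the separated molecules at ωB97M-V/def2-TZVP//B3LYP-D3(BJ)/def2-SVP in the gas phase. A change of standard state gives a barrier of 27.6 kcal/mol in free energy (harmonic, 1 M) above the separated molecules at ωB97M-V/def2-TZVP//B3LYP-D3(BJ)/def2-SVP in the gas phase. With the low modes treated as well, the same change gives a barrier of 29.0 kcal/mol in free energy (low modes after Grimme, 1 M) above the separated molecules at ωB97M-V/def2-TZVP//B3LYP-D3(BJ)/def2-SVP in the gas phase.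

The level of theory is the next thing to vary. On the geometries optimised at B3LYP-D3(BJ)/def2-SVP, the saddle point's and those of the minima on both sides, the barrier in electronic energy above the separated molecules in the gas phase comes to 9.3 kcal/mol at B3LYP-D3(BJ)/def2-SVP, 14.8 kcal/mol at B3LYP/6-31G(d), 13.9 kcal/mol at B3LYP-D3(BJ)/def2-TZVP, 13.3 kcal/mol at ωB97X-D/def2-SVP and 16.3 kcal/mol at ωB97M-V/def2-TZVP. Set against the level of the geometry, in electronic energy in the gas phase, the change from B3LYP-D3(BJ)/def2-SVP to B3LYP/6-31G(d)//B3LYP-D3(BJ)/def2-SVP raises the barrier, counted from the separated molecules, by 5.5 kcal/mol. Likewise, in electronic energy in the gas phase, the change from B3LYP-D3(BJ)/def2-SVP to B3LYP-D3(BJ)/def2-TZVP//B3LYP-D3(BJ)/def2-SVP raises the barrier, counted from the separated molecules, by 4.6 kcal/mol. In the same comparison, in electronic energy in the gas phase, the change from B3LYP-D3(BJ)/def2-SVP to ωB97X-D/def2-SVP//B3LYP-D3(BJ)/def2-SVP raises the barrier, counted from the separated molecules, by 4.0 kcal/mol.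

Continuum solvent models come last. At B3LYP-D3(BJ)/def2-SVP, in electronic energy, a conductor-like polarizable continuum model of acetonitrile in place of the gas phase moves the barrier, counted from the separated molecules, by 0.5 kcal/mol: the two values count as about the same. Next, at B3LYP-D3(BJ)/def2-SVP, in electronic energy, the SMD (solvation model based on density) continuum model of acetonitrile in place of the gas phase lowers the barrier, counted from the separated molecules, by 1.1 kcal/mol. Then, at B3LYP-D3(BJ)/def2-SVP, in electronic energy, a conductor-like polarizable continuum model of toluene in place of the gas phase moves the barrier, counted from the separated molecules, by 0.4 kcal/mol: the two values count as about the same. Finally, at B3LYP-D3(BJ)/def2-SVP, in electronic energy, the SMD (solvation model based on density) continuum model of toluene in place of the gas phase lowers the barrier, counted from the separated molecules, by 1.2 kcal/mol.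

The path leads on to the triazoline ring of the product. The step shows a reaction energy that comes to -16.3 kcal/mol in electronic energy between the minima at the two ends of the path at B3LYP-D3(BJ)/def2-SVP in the gas phase. It has a reaction energy that comes to -20.1 kcal/mol in electronic energy between the minima at the two ends of the path at ωB97M-V/def2-TZVP//B3LYP-D3(BJ)/def2-SVP in the gas phase. It also has a reaction energy that comes to -26.4 kcal/mol in electronic energy between the separate, relaxed molecules of the two sides at ωB97M-V/def2-TZVP//B3LYP-D3(BJ)/def2-SVP in the gas phase. The blind forecast of -26.0 kcal/mol for the reaction energy in electronic energy between the separate, relaxed molecules of the two sides at ωB97M-V/def2-TZVP//B3LYP-D3(BJ)/def2-SVP in the gas phase proved 0.4 kcal/mol too high, which counts as a hit.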